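Note to self, start with who carries what. In the azide `N#Cc1ccc([N:8]=[N+:6]=[N-:5])cc1`, N8 carries a benzene ring with a cyano group at the para position, N6 in the middle bears the formal plus charge, and N5 at the open end bears the formal minus charge and no substituent. In the alkyne `C[C:7]#[CH:2]`, C7 carries the methyl group and C2 carries a hydrogen. The whole step as drawn is `N#Cc1ccc([N:8]=[N+:6]=[N-:5])cc1.C[C:7]#[CH:2]>>C[c:7]1[n:8](-c2ccc(C#N)cc2)[n:6][n:5][cH:2]1`.

As drawn, from left to right, this step is a 1,3-dipolar cycloaddition of an azide to an alkyne.

Two bonds form, N8-C7 and N5-C2, and these close a five-membered ring from both partners. In the product `C[c:7]1[n:8](-c2ccc(C#N)cc2)[n:6][n:5][cH:2]1`, the methyl group on C7 and the aryl ring on N8 end up on neighbouring ring atoms, while N5 is bonded to N6 and C2, and C2 keeps its hydrogen.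

The saddle point and the minima on both sides were optimised at B3LYP-D3(BJ)/def2-SVP; each other level below is a single point on those structures. At the saddle point, the reacting atoms form a ring of five atoms. Open questions: how high is the barrier to that saddle point, what is the reaction energy, and how far does each number differ from level to level?

Bookkeeping for everything below: here the level is B3LYP-D3(BJ)/def2-SVP in the gas phase, energies are told in electronic energy and a barrier is measured from the separated molecules, save where something else is named. The geometry's own level comes out with a barrier of 13.8 kcal/mol at B3LYP-D3(BJ)/def2-SVP in the gas phase, in electronic energy, above the separated molecules. For the ring closure overall, the calculation has a reaction energy of -68.6 kcal/mol at B3LYP-D3(BJ)/def2-SVP in the gas phase, in electronic energy, between the separate, relaxed molecules of the two sides.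

Now the first single point on those structures. Here the saddle point lies at a barrier of 17.8 kcal/mol at M06-2X/6-31G(d)//B3LYP-D3(BJ)/def2-SVP in the gas phase, in electronic energy, above the separated molecules. Going from B3LYP-D3(BJ)/def2-SVP to M06-2X/6-31G(d)//B3LYP-D3(BJ)/def2-SVP, in electronic energy in the gas phase, raises the barrier, counted from the separated molecules, by 4.0 kcal/mol. The two sides of the reaction are separated by a reaction energy of -74.4 kcal/mol at M06-2X/6-31G(d)//B3LYP-D3(BJ)/def2-SVP in the gas phase, in electronic energy, between the separate, relaxed molecules of the two sides.

On to the second single point, with the structures untouched. This time the step has a barrier of 19.3 kcal/mol at ωB97X-D/6-311+G(d,p)//B3LYP-D3(BJ)/def2-SVP in the gas phase, in electronic energy, above the separated molecules. For the two sides, the entry is a reaction energy of -70.5 kcal/mol at ωB97X-D/6-311+G(d,p)//B3LYP-D3(BJ)/def2-SVP in the gas phase, in electronic energy, between the separate, relaxed molecules of the two sides. Against the geometry's own level, going from B3LYP-D3(BJ)/def2-SVP to ωB97X-D/6-311+G(d,p)//B3LYP-D3(BJ)/def2-SVP, in electronic energy in the gas phase, raises the barrier, counted from the separated molecules, by 5.5 kcal/mol.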